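Here is the step on the board: `c1c(F)cc(cc1Br)C[N:2]1CCC[C@H](c2nnn[nH]2)C1.C=C[CH2:5][Br:3]>>C=C[CH2:5][N@@+:2]1(Cc2cc(F)cc(Br)c2)CCC[C@H](c2nnn[nH]2)C1.[Br-:3]`. Let us read the left side. The substrate holds a six-membered saturated ring with one nitrogen in it, and that nitrogen is N2. N2 bears two ring carbons and a benzyl group, whose aromatic ring carries a fluorine and a bromine. A single methylene separates N2 from the ring carbon that bears the tetrazole ring. In the allyl bromide, C5 carries Br3, two hydrogens and a vinyl group.

As drawn, the step is an SN2 attack on an alkyl halide by a tertiary amine.

Two changes are drawn: N2-C5 forms and C5-Br3 breaks. On the right, N2 has four carbon neighbours and a formal positive charge, and Br3 is a bromide anion.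

Now we can put our questions. How long are these two bonds at the transition state? How do N2, C5 and Br3 line up there? Which partner gives up charge? And how high is the barrier?

Let us take the bond that has to break, where the allyl bromide shows C5-Br3 measuring 1.96 Å in the path's first minimum. For the saddle point, the calculation has lengths of 1.96 Å for N2-C5 and 2.57 Å for C5-Br3 in the transition state. The three reacting atoms form an angle N2-C5-Br3 of 160° at the saddle point. On the right of the board, the cation has N2-C5 measuring 1.52 Å at the path's product end.

Before we go on, the charges and the Wiberg bond orders come from GFN2-xTB. What bond orders go with those distances at the saddle point? We find an N2-C5 bond order of 0.37 in the transition state and a C5-Br3 bond order of 0.44.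

Next, the question of charge between the two partners. The substrate has given up charge at the saddle point, and the allyl bromide has taken up charge at the saddle point.

That leaves the height, and one note for the energy: the scale is gas-phase electronic energy, from the separated molecules, unless noted.

The origin of coordinates and energies is a neural network potential, OrbMol v2.

For this step, the calculation arrives at a barrier that comes to 23.3 kcal/mol. The barrier is that of a single initial conformer. The potential imitates ωB97M-V with def2-TZVPD.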